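`CC1CCC[C:6](=[O+:1][O-:9])CCC1`

The bonds to make or change are C6-O9 and C6-O1, in `CC1CCC[C:6](=[O+:1][O-:9])CCC1>>CC1CCC[C:6]2(CCC1)[O:1][O:9]2`. As drawn, from left to right, this step is a closure of a carbonyl oxide to a dioxirane. The reactant is an eight-membered carbocycle with one methyl group on a ring carbon. Three methylene groups lie on each side between that carbon and C6. C6 has no hydrogen: it is bonded to two ring methylene carbons and double-bonded to O1, which stands outside the ring. O1 carries the formal plus charge and bears O9, a terminal oxygen with the formal minus charge. O9 starts with one bond, to O1. C6-O9 forms, and it is the one new bond of the step. C6-O1 drops to a single bond. The product is a spiro compound: a new three-membered ring of C6, O1 and O9 shares C6 with the carbocycle. C6 now bears two oxygens and two ring methylene carbons, and O1 and O9 carry no formal charge. Both barriers start from the reactant at its lowest located minimum; B3LYP-D3(BJ)/def2-SVP, gas phase, is the level of geometries, harmonic frequencies and energies alike; in this class one molecule passes through the saddle point. Zero-point energy is what a molecule's vibrations keep at absolute zero; a barrier takes in its change from starting point to saddle point. -0.6 kcal/mol: that is the correction of this step, whose barrier is 30.2 kcal/mol in electronic energy and 29.6 kcal/mol with zero-point energy. A median correction of -0.9 kcal/mol comes from 32 counted steps of the class; the range -1.4 kcal/mol to -0.7 kcal/mol covers four of five; the step told here lies over that range. A margin of 0.5 kcal/mol around the electronic barrier less 0.9 kcal/mol took in at least four in five of these steps: keep it for a further step. For this step the median correction gives 29.3 kcal/mol, the computed barrier 29.6 kcal/mol: a gap of 0.3 kcal/mol, inside the margin; the margin is the longer of that range's two sides from the median, so a step beyond the end nearer the median can still lie inside it.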